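On sight of the step, the forecaster's opening thought went to the two new bonds: `C[C:9](C)=[S+:6][O-:3].C[C:1]#[C:5]c1ccccc1>>C[C:9]1(C)[S:6][O:3][C:5](c2ccccc2)=[C:1]1C`. As drawn, from left to right, this step is a 1,3-dipolar cycloaddition of a sulfine (a thiocarbonyl oxide) to an alkyne. Partner A is `C[C:9](C)=[S+:6][O-:3]`, which bears O3, S6 and C9, and partner B is `C[C:1]#[C:5]c1ccccc1`, which bears C1 and C5. In the drawing C9 carries two methyl groups and is double-bonded to S6, which bears a positive formal charge, while O3 bears a negative one. C1 carries a methyl group, C5 carries the phenyl group, and the two are joined by a triple bond. C9-C1 forms and O3-C5 forms. C9-S6 drops to a single bond, C1-C5 drops to a double bond, and C9, S6, O3, C5 and C1 end up in a five-membered ring.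

The forecaster reasoned that the carbon-carbon bond should be the more advanced of the two at the transition state. It argued that carbon-carbon bond formation at a thiocarbonyl-type carbon should lead, and that the terminal oxygen of a sulfine would be a relatively poor nucleophile closing late. The forecaster expected the two methyl groups on C9 to push the carbon-carbon distance somewhat longer, and it expected the asynchrony to persist all the same. Both forming bonds should be long, with the carbon-oxygen distance the longer. For the barrier the forecaster reasoned that alkynes should be less reactive dipolarophiles than alkenes toward most dipoles. It judged that the sulfine would be stabilised and hindered, and that the internal alkyne would have to give up part of its phenyl conjugation. The forecaster argued that a strongly exothermic ring closure should work against these costs. The forecaster inferred that the exothermicity and the long forming bonds should make the transition state early rather than central.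

The opening question for the calculation is where the two forming bonds stand at the saddle point, a structure with a single imaginary frequency of 385i cm-1. The optimised structure has a C9-C1 distance of 2.16 Å at the transition state. The forecast of 2.20 Å for C9-C1 came out 0.04 Å too long, which counts as a hit. At the oxygen end sits an O3-C5 distance of 2.31 Å. The forecast of 2.50 Å for O3-C5 came out 0.19 Å too long. The path then ends with a C9-C1 distance of 1.53 Å at the product end of the path and an O3-C5 distance of 1.37 Å.

The next question is how far the bonds have moved along the path. By bond order is meant the Wiberg bond order in the IAO basis, by charge the IAO charge, at B3LYP-D3(BJ)/def2-SVP. The forming bonds stand at a C9-C1 bond order of 0.38 at the transition state and an O3-C5 bond order of 0.23, and the bonds already present stand at a C9-S6 bond order of 1.25, a C1-C5 bond order of 2.35 and an S6-O3 bond order of 1.16. C9-C1 has covered 39% of the way to its product bond order, and O3-C5 has covered 22% of the way to its product bond order. The two forming bonds have made 30% of their change in bond order on average. The blind forecast that the transition state would be early holds: the transition state is early. Along the path the bonds change in one stage, and along the path C9-C1 changes before O3-C5. In the motion across the saddle point, of the stretching of the two forming bonds in the imaginary mode, C9-C1 makes up 73%. The forming bonds also show a synchronicity of 0.72 at the transition state.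

The frontier orbitals of the separate partners bear on the flow of charge. The gap from the HOMO of partner B to the LUMO of partner A at B3LYP-D3(BJ)/def2-SVP, 4.4 eV, is smaller than the gap from the HOMO of partner A to the LUMO of partner B at B3LYP-D3(BJ)/def2-SVP, 5.5 eV. At the saddle point, partner B has given up 0.05 e of charge at the transition state, and partner A has taken up 0.05 e of charge at the transition state.

The remaining question is how high the saddle point lies, and what the step releases. Turning to energies, the level is ωB97M-V/def2-TZVP//B3LYP-D3(BJ)/def2-SVP in the gas phase and the energies are given in electronic energy, unless something else is named; a barrier is counted from the separated molecules. The step has a reaction energy in electronic energy between the separate, relaxed molecules of the two sides at ωB97M-V/def2-TZVP//B3LYP-D3(BJ)/def2-SVP in the gas phase that comes to -44.9 kcal/mol. On the cost of reshaping the two molecules, the electronic distortion energy of partner A at B3LYP-D3(BJ)/def2-SVP in the gas phase, 16.1 kcal/mol, is larger than that of partner B, 13.6 kcal/mol. The 16.1 kcal/mol of electronic energy to distort partner A, the 13.6 kcal/mol of electronic energy to distort partner B and the electronic interaction energy of -13.1 kcal/mol between them add up to the barrier of 16.6 kcal/mol in electronic energy above the separated molecules at B3LYP-D3(BJ)/def2-SVP in the gas phase. A continuum medium is a further matter, and going from the gas phase to the SMD (solvation model based on density) continuum model of acetonitrile at B3LYP-D3(BJ)/def2-SVP, in electronic energy, raises the barrier, counted from the separated molecules, by 2.4 kcal/mol. Across the functionals, the barrier in electronic energy above the separated molecules in the gas phase, always with the saddle point and the minima on both sides as optimised at B3LYP-D3(BJ)/def2-SVP, comes to 16.6 kcal/mol at B3LYP-D3(BJ)/def2-SVP, 27.8 kcal/mol at M06-2X/def2-TZVP, 16.9 kcal/mol at PBE0-D3(BJ)/def2-SVP, 29.3 kcal/mol at ωB97X-D/def2-TZVP and 26.7 kcal/mol at ωB97M-V/def2-TZVP. The blind forecast of 24.0 kcal/mol for the barrier in electronic energy above the separated molecules at ωB97M-V/def2-TZVP//B3LYP-D3(BJ)/def2-SVP in the gas phase came out 2.7 kcal/mol too low.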